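Three bonds have to be made or broken in `C#C[C:9](=C)[N:7]=C.O=[C:3]=[NH:6]>>C#C[C:9](=C)[NH:6][C:3](=O)[N:7]=C`: C3-N7 forms, N6-C9 forms and C9-N7 breaks. What is called its class here: steps of two public data sets, computed anew, whose bonds form, break and change in order between the same elements and in the same pattern as this one's.

What are the two molecules? The larger one is an open-chain imine that also holds a carbon-carbon triple bond. Its atom C9 carries three neighbours: an ethynyl group, a methylene end joined by a double bond, and N7 joined by a single bond. N7 has two neighbours, C9 and a second methylene end, again joined by a double bond. The smaller molecule is isocyanic acid, three heavy atoms in a row: N6 bears one hydrogen and is double-bonded to C3, and C3 is double-bonded to oxygen.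

Which atom meets which? N6 of the acid attaches to C9, and C3 of the acid attaches to N7. The single bond that joined C9 and N7 is the one that is lost. At the saddle point the reacting atoms C3, N7, C9 and N6 form a ring of four atoms.

What becomes of the double bond between N6 and C3? N6-C3 drops to a single bond, and the atoms stay joined. The double bond from C3 to oxygen is there on both sides of the reaction, as are the double bond from N7 to its methylene end, the double bond from C9 to its methylene end, and the ethynyl group.

What is new in the product? N6 now stands between C9 and C3 and still bears its hydrogen, while C3 carries N6, N7 and its oxygen.

Barriers from the separated molecules, in electronic energy, in the gas phase, on geometries optimised at B3LYP-D3(BJ)/def2-SVP. This step's barrier is 51.4 kcal/mol at B3LYP/def2-SVP and 47.1 kcal/mol at B3LYP-D3(BJ)/def2-SVP: it moves by -4.3 kcal/mol. Eight of ten of the 106 steps of its class computed alike show a move between -8.1 kcal/mol and -5.1 kcal/mol, with a median of -6.7 kcal/mol: this step lies over the upper end of that span. For a next step of this class computed alike: add the class's median to the barrier at B3LYP/def2-SVP and allow for 1.6 kcal/mol: in eight of ten or more of these steps the sum lay that near the barrier at B3LYP-D3(BJ)/def2-SVP. On this step itself 51.4 kcal/mol with the median added gives 44.7 kcal/mol, 2.4 kcal/mol from the 47.1 kcal/mol at B3LYP-D3(BJ)/def2-SVP: outside that allowance; taken as it is, the barrier at B3LYP/def2-SVP misses that at B3LYP-D3(BJ)/def2-SVP by 4.3 kcal/mol; this step is itself among the 106 steps counted.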